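Seeing `CCC[C:3]([CH:8]=[CH2:4])=[CH2:9].FC(F)[CH:2]=[O:1]>>CCC[C:3]1=[CH:8][CH2:4][C@H:2](C(F)F)[O:1][CH2:9]1`, the forecaster thought of the carbonyl group as the two-atom partner and of the diene as the source of four carbons. As drawn, from left to right, this step is a hetero-Diels-Alder reaction of a diene with a heterodienophile. Partner A is `[CH2:4]=[CH:8][C:3](=[CH2:9])CCC`, which bears C3, C4, C8 and C9, and partner B is `[O:1]=[CH:2]C(F)F`, which bears O1 and C2.

What can be read off the drawing before any calculation? C3 bears the propyl group, and C2 bears the difluoromethyl group. Two bonds form, C4-C2 and C9-O1, and a six-membered ring closes with the oxygen inside it. C2-O1 drops to a single bond. C3-C9 drops to a single bond, C4-C8 drops to a single bond, and C8-C3 rises to a double bond. The drawing stops there. Three things still have to be known: how high the barrier is, how long the two forming bonds are at the transition state, and where that transition state stands between the two ends of the path.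

What would a reader of structures alone say to these three questions? The forecaster reasoned that the difluoromethyl group would pull electron density from C2 and make it the electrophilic end of the carbonyl. It expected the propyl group on C3 to make the diene somewhat richer in electrons, so that the main interaction would be the diene donating into the carbonyl. The forecaster inferred a lopsided transition state from that. It took C4 for the nucleophilic terminus, probably mistakenly, as the propyl group on C3 should make C9 the more nucleophilic end, and it expected the bond from C4 to the electrophilic carbon C2 to be fairly far along. It expected C9-O1 to stay long because the oxygen would be the less reactive end. With one bond fairly far along and the other long, the forecaster judged that the transition state would be central overall. The forecaster reasoned that an electron-poor aldehyde and a mildly donating diene with no catalyst should give a barrier below that of a plain aldehyde. It also reasoned that this barrier should stay well above what a Lewis acid would give.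

Now the test, one question at a time. Is there a single transition state to measure from at all? The calculation locates one with a single imaginary frequency of 518i cm-1, and the path runs in one stage. In it the reacting atoms form a ring of six atoms, and the arrangement is endo.

What does it cost to get there? Unless the sentence names something else, read every energy as electronic energy at ωB97M-V/def2-TZVP on geometries from B3LYP-D3(BJ)/def2-SVP in the gas phase and every barrier as measured from the separated molecules. Split into its parts, the 23.5 kcal/mol of electronic energy to distort partner A, the 14.3 kcal/mol of electronic energy to distort partner B and the electronic interaction energy of -26.6 kcal/mol between them add up to the barrier of 11.2 kcal/mol in electronic energy above the separated molecules at B3LYP-D3(BJ)/def2-SVP in the gas phase. For the height itself the calculation arrives at a barrier of 18.5 kcal/mol in electronic energy above the separated molecules at ωB97M-V/def2-TZVP//B3LYP-D3(BJ)/def2-SVP in the gas phase. The blind forecast of 19.0 kcal/mol for the barrier in electronic energy above the separated molecules at ωB97M-V/def2-TZVP//B3LYP-D3(BJ)/def2-SVP in the gas phase proved 0.5 kcal/mol too high, which counts as a hit. And the other end of the path? Between the two sides stands a reaction energy that comes to -35.3 kcal/mol in electronic energy between the separate, relaxed molecules of the two sides at ωB97M-V/def2-TZVP//B3LYP-D3(BJ)/def2-SVP in the gas phase.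

Next comes the geometry, and a length needs a yardstick. The finished ring has a C4-C2 distance of 1.54 Å at the product end of the path. At the saddle point the same two atoms show a C4-C2 distance of 2.01 Å at the transition state. The forecast of 2.10 Å for C4-C2 proved 0.09 Å too long, which counts as a hit. What of the carbon-oxygen contact? In the ring there is a C9-O1 distance of 1.42 Å at the product end of the path. The saddle point has a C9-O1 distance of 2.13 Å at the transition state. The forecast of 2.45 Å for C9-O1 proved 0.32 Å too long.

Lengths alone leave the last question open, so the electrons have to be counted as well. The charges are IAO charges and the bond orders are of Wiberg's kind, in the IAO basis, at B3LYP-D3(BJ)/def2-SVP. The two forming bonds show a bond order of 0.47 for C4-C2 at the transition state and a bond order of 0.31 for C9-O1. Along the carbon chain of the diene the optimised structure has a bond order of 1.42 for C4-C8, a bond order of 1.37 for C8-C3 and a bond order of 1.49 for C3-C9. The carbonyl has a bond order of 1.46 for C2-O1. How much of the journey does that make? C4-C2 has covered 47% of the way to its product bond order, and C9-O1 has covered 32% of the way to its product bond order. On average the two forming bonds stand at 39% of their change in bond order. The blind forecast that the transition state would be central does not hold: this is an early transition state.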